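The groups at the reacting atoms can be read directly from the drawn reaction, `O=C(C(F)(F)F)[C:4]#[N+:8][S-:9].C1CC[C:7](=[O:1])C1>>O=C(C(F)(F)F)[C:4]1=[N:8][S:9][C:7]2(CCCC2)[O:1]1`. One molecule, `O=C([C:4]#[N+:8][S-:9])C(F)(F)F`, has a chain of C4, N8 and S9. C4 stands at the carbon end of that chain and bears a trifluoroacetyl group: it is bonded to a carbonyl carbon, and that carbonyl carbon carries a trifluoromethyl group. C4 has no hydrogen and is joined to N8 by a triple bond. N8 bears a formal positive charge and has S9 as its other neighbour. S9 is the terminal atom of the chain, is bonded to N8 alone and bears a formal negative charge. The other molecule, `[O:1]=[C:7]1CCCC1`, is cyclopentanone, a ketone with a five-membered ring of carbon atoms. C7 is its carbonyl carbon. It is double-bonded to O1, has no hydrogen, and is flanked by two ring methylene groups. O1 is bonded to C7 alone.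

The step drawn here, read from left to right, is a 1,3-dipolar cycloaddition of a nitrile sulfide to a carbonyl group.

Each end of the chain finds its partner in the carbonyl group, with the pairing fixed by the drawn product. Two bonds form: C4-O1 is a new bond between the acyl-bearing carbon and the ketone oxygen, and S9-C7 is a new bond between the terminal sulfur and the ketone carbon. The drawn structures show no bond breaking outright. C4-N8 drops from a triple to a double bond, and O1-C7 drops to a single bond. The product is `O=C([C:4]1=[N:8][S:9][C:7]2(CCCC2)[O:1]1)C(F)(F)F`, and its formal charges are gone. It contains a new five-membered ring that shares one carbon with the carbocycle of the ketone, so the two rings form a spiro system. The atoms of the new ring run C4, N8, S9, C7, O1. In it, C4 still carries the trifluoroacetyl group, now beside O1 and N8. C7 has become a fully substituted centre bearing O1, S9 and the two ring methylene groups. The trifluoroacetyl carbonyl group and the carbocycle appear unchanged on both sides of the drawing.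

A bond's progress is the share made of its change in Wiberg bond order from end to end of the path; the energies, electronic, in the gas phase, at B3LYP-D3(BJ)/def2-SVP, count from the complex of the two partners. The step has a barrier of 15.2 kcal/mol and a reaction energy of -18.2 kcal/mol. At the saddle point C4-O1 measures 1.81 Å (bond order 0.42) and S9-C7 measures 2.90 Å (bond order 0.20). There the two forming bonds have come 31% of their way on the mean; in its class, 56 steps computed alike, the median is 32% and eight of ten lie between 29% and 34%: this step lies inside that span. These steps split at their median reaction energy, -23.5 kcal/mol: the more downhill half has its saddle points at a median of 31%, the other half at 32%: within a point of each other: in this class the two halves do not part; this step is of the less downhill half. From class to class: of the 154 classes computed alike, the third whose median reaction energies are the most downhill (-108.0 kcal/mol to -35.0 kcal/mol) has its classes' saddle points at a median of 26%, the middle third 39%, the third at the uphill end (-10.0 kcal/mol to +38.3 kcal/mol) 51%; this step's class, at -23.5 kcal/mol, is of the middle third; for related steps textbooks know this direction, the more downhill the earlier the saddle point, as the Hammond postulate. On a next step of this step's class allow for 3 points to either side of the class's median: eight of ten or more of its steps lie within that. This step's reaction energy is better taken from ωB97M-V/def2-TZVP, which on the same geometries gives -29.5 kcal/mol. At ωB97M-V/def2-TZVP the median reaction energy for this step's class would be about -36 kcal/mol in place of -23.5 kcal/mol.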